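`F[C:8]([CH:6]=[CH2:7])=[CH2:9].N#C/[CH:4]=[CH:2]/Cl`

Let us start with what stays the same. In both reactions the partner of the diene is `N#C/[CH:4]=[CH:2]/Cl`, with chlorine on C2 and the cyano group on C4. In both, the diene carbons C7, C6, C8 and C9 meet C2 and C4. Two bonds form, C7-C2 and C9-C4, and the reacting atoms make a ring of six, endo in both members. C6-C8 rises to a double bond. C7-C6 drops to a single bond, C8-C9 drops to a single bond and C2-C4 drops to a single bond.

One thing differs: the group on C8. The diene is `[CH2:7]=[CH:6][C:8](=[CH2:9])F` in the fluoro member and `[CH2:7]=[CH:6][C:8](=[CH2:9])C` in the methyl member. C8 is itself a reacting atom: it forms no new bond, its links to C6 and C9 change order, and it stands next to C9, the diene end that bonds to C4.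

What does this one swap do to the barrier? Does it touch C9-C4, the new bond beside the group, differently from C7-C2, the new bond further off? And where does each reaction end?

What follows is electronic energy at ωB97M-V/def2-TZVP on geometries from B3LYP-D3(BJ)/def2-SVP in the gas phase wherever nothing else is named, with each barrier counted from the separated molecules. For this pair of dienes, from the methyl member to the fluoro member the barrier in electronic energy above the separated molecules at ωB97M-V/def2-TZVP//B3LYP-D3(BJ)/def2-SVP in the gas phase goes up by 2.2 kcal/mol, from 20.0 kcal/mol to 22.2 kcal/mol.

Now we look inside each transition state, and for that we need a measure of how far a bond has come: the bond orders are of Wiberg's kind, in the IAO basis, at B3LYP-D3(BJ)/def2-SVP. Take C9-C4, beside the group, and then C7-C2, in the fluoro member: C7-C2 and C9-C4 are about equally far along at the transition state of the fluoro member. Setting the methyl member beside it, the two members are about the same in the mean share of their change in bond order that the two forming bonds have made, the share of its change in bond order that C7-C2 has made, the share of its change in bond order that C9-C4 has made and the synchronicity, all at the transition state.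

Where does each transition state sit on the path? The transition state is early in both members.

At the end of the step, with the new ring closed, the reaction energy in electronic energy between the separate, relaxed molecules of the two sides at ωB97M-V/def2-TZVP//B3LYP-D3(BJ)/def2-SVP in the gas phase for the methyl member, -49.5 kcal/mol, and that for the fluoro member, -48.7 kcal/mol, are about the same.

Finally, back to the two barriers: the barrier in electronic energy above the separated molecules at B3LYP-D3(BJ)/def2-SVP in the gas phase for the fluoro member, 16.0 kcal/mol, is higher than that for the methyl member, 13.3 kcal/mol.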